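The reaction `c1ccc(O[C:3](=[CH2:4])[CH2:8][O:6][C:5]#[N:1])cc1>>c1ccc(O[C:3]([CH2:4][N:1]=[C:5]=[O:6])=[CH2:8])cc1` requires one new bond, N1-C4, which forms, and one old bond, O6-C8, which breaks. The reactant is built on a chain of three carbons. The middle carbon, C3, bears a phenoxy group through its oxygen and is doubly bonded to C4, a methylene end. The other neighbour of C3 is C8, a methylene carbon that carries O6. On O6 sits a cyano group, with C5 attached to O6 and triply bonded to the terminal nitrogen N1. Neither C4 nor C8 carries any group beyond its two hydrogens. Read along the chain, the six atoms N1, C5, O6, C8, C3 and C4 have N1 and C4 as their two ends, and at the transition state these atoms form a ring of six. C3-C4 drops to a single bond and C8-C3 rises to a double bond, which makes C8 the new methylene end. N1-C5 drops to a double bond and C5-O6 rises to a double bond. The product carries an isocyanate group on C4, attached through N1.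

The numbers of 34 reactions of our own computing, each, as drawn, a [3,3]-sigmatropic rearrangement of an allylic cyanate or thiocyanate to an isocyanate or isothiocyanate, stand together on a card (a summary in numbers, counted over reactions of one class) of this reaction's class; all of them start from an allyl cyanate. From member to member of the card the group on the middle allyl carbon of the cyanate changes; as drawn they differ in nothing else. Measured from the minimum at the reactant end of the path, every barrier here is an electronic energy at ωB97M-V/def2-TZVP//B3LYP-D3(BJ)/def2-SVP in the gas phase. 20.0 kcal/mol is the card's median barrier, and 18.8 kcal/mol to 23.4 kcal/mol holds eight of ten of its barriers. For a member left out, the estimate by the others' median lies 1.3 kcal/mol from its calculated barrier on the mean; it comes within two kcal/mol for 79% of the members. Estimated from the other members alone, this reaction's barrier is 20.0 kcal/mol. Computed for this reaction itself, the barrier is 23.3 kcal/mol. Among the card's barriers this one lies at the upper edge of the span that holds eight of ten, within 0.1 kcal/mol of that end. Estimate and calculation lie 3.3 kcal/mol apart, the estimate too low; on the mean the card errs by 1.3 kcal/mol, so this miss is the larger. At the saddle point, eight of ten of the card's reactions show N1-C4 at 2.33 Å to 2.44 Å; estimate 2.41 Å, calculation 2.42 Å; eight of ten of the card's reactions show O6-C8 at 1.97 Å to 2.07 Å; estimate 2.02 Å, calculation 2.06 Å.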